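On seeing a nitrile oxide beside an alkene with two substituents on one carbon, the forecaster thought of a cycloaddition that closes a ring in a single event. The forecaster reasoned that the carbon end of the dipole would meet the exposed methylene carbon easily. It reasoned that the oxygen end would have the harder approach, because its target carbon carries both a methyl group and a chlorine. The carbon-carbon contact was therefore expected to be the shorter of the two at the saddle point, and the carbon-oxygen contact was expected to be noticeably longer. For the barrier, the forecaster assumed an electronic climb typical of alkyl nitrile oxides with simple alkenes. It reasoned that the chlorine would pull down the alkene's highest filled orbital, so that the pairing should gain nothing special from polarity. The forecaster argued that the entropic cost of joining two molecules should then be added on top of the electronic climb. Finally, the forecaster judged that the reaction should release much free energy, since two sigma bonds and a ring would replace two pi bonds. From that it inferred that the saddle point should come early, with both fragments expected to stay close to their free shapes.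

The structures themselves fix the bookkeeping. The whole change reads `CC(C)[C:3]#[N+:9][O-:5].C[C:7](Cl)=[CH2:4]>>CC(C)[C:3]1=[N:9][O:5][C@:7](C)(Cl)[CH2:4]1`. In the naming used from here on, partner A is `CC(C)[C:3]#[N+:9][O-:5]`, which bears C3, O5 and N9, and partner B is `[CH2:4]=[C:7](C)Cl`, which bears C4 and C7. C3 carries the isopropyl group and is drawn triply bonded to N9, which in turn is bonded to O5. C4 is the methylene end of the alkene, and C7 carries the methyl group and the chlorine. C3-C4 forms and O5-C7 forms, and the product `CC(C)[C:3]1=[N:9][O:5][C@:7](C)(Cl)[CH2:4]1` is a ring of five atoms containing C3, N9, O5, C7 and C4. C4-C7 drops to a single bond and C3-N9 drops to a double bond in the drawn product.

The geometry of the saddle point comes next. The reacting atoms form a ring of five atoms there, and the vibrational analysis returns a single imaginary frequency of 418i cm-1. Within that motion, C3-C4 makes up 66% of the stretching of the two forming bonds in the imaginary mode. The optimised structure has a C3-C4 distance of 2.17 Å at the transition state. On this carbon-carbon contact, the forecast of 2.20 Å for C3-C4 was 0.03 Å too long, which counts as a hit. The oxygen end of partner A stands at an O5-C7 distance of 2.41 Å. The forecast of 2.50 Å for O5-C7 was 0.09 Å too long, which counts as a hit. For reference, the finished ring shows a C3-C4 distance of 1.51 Å at the product end of the path and an O5-C7 distance of 1.40 Å.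

How far has the bonding changed at this geometry? A convention is needed here: bond orders are Wiberg bond orders in the IAO basis and charges are IAO charges, at B3LYP-D3(BJ)/def2-SVP. By that measure, C3-C4 has made 32% of its change in bond order at the transition state, and O5-C7 has made 19% of its change in bond order. Over both contacts, the two forming bonds have made 25% of their change in bond order on average. The bonds inside the two partners show a bond order of 2.11 for C3-N9, a bond order of 1.61 for C4-C7 and a bond order of 1.39 for N9-O5. As to where the saddle point lies on the path, the blind forecast that the transition state would be early holds: the transition state is early.

The energies come after the geometry, and their convention is this: what follows is free energy (low modes after Grimme, 1 M) at ωB97M-V/def2-TZVP on geometries from B3LYP-D3(BJ)/def2-SVP in the gas phase wherever nothing else is named, with each barrier counted from the separated molecules. A distortion and interaction analysis of the saddle point is available: the 17.9 kcal/mol of electronic energy to distort partner A, the 5.4 kcal/mol of electronic energy to distort partner B and the electronic interaction energy of -13.5 kcal/mol between them add up to the barrier of 9.8 kcal/mol in electronic energy above the separated molecules at B3LYP-D3(BJ)/def2-SVP in the gas phase. The thermodynamics of ring closure appear as a -37.1 kcal/mol reaction energy in free energy (low modes after Grimme, 1 M) between the separate, relaxed molecules of the two sides at ωB97M-V/def2-TZVP//B3LYP-D3(BJ)/def2-SVP in the gas phase. With thermal and entropic terms included, the calculation arrives at a 26.5 kcal/mol barrier in free energy (low modes after Grimme, 1 M) above the separated molecules at ωB97M-V/def2-TZVP//B3LYP-D3(BJ)/def2-SVP in the gas phase. Against that figure, the blind forecast of 25.0 kcal/mol for the barrier in free energy (low modes after Grimme, 1 M) above the separated molecules at ωB97M-V/def2-TZVP//B3LYP-D3(BJ)/def2-SVP in the gas phase was 1.5 kcal/mol too low, which counts as a hit.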